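Which molecules stand on the two sides of `N#Cc1cccc([C@H:6]2[CH:4]=[CH:8][CH2:5][N:3]=[N:1]2)c1>>N#Cc1cccc(/[CH:6]=[CH:4]\[CH:8]=[CH2:5])c1.[N:3]#[N:1]`, and which bonds between the labelled atoms are gone or new? C6 carries one hydrogen and a phenyl ring with a cyano group meta to the point of attachment, and it is drawn as a stereocentre; its ring neighbours are N1 and the alkene carbon C4. C5 carries two hydrogens, and its ring neighbours are N3 and the alkene carbon C8. The step drawn here, read from left to right, is a retro-Diels-Alder loss of dinitrogen from a 3,6-dihydropyridazine to a diene. The reactant is a six-membered ring holding two adjacent nitrogen atoms joined by a double bond, and one carbon-carbon double bond. The product side has two molecules: dinitrogen, and an open-chain diene with a methylene end at C5 and the aryl ring at C6. Across C6-C4, the aryl ring and C8 are drawn cis, and C6 is no longer a stereocentre. Two bonds break, C6-N1 and C5-N3, and no pair of atoms is newly bonded. C6-C4 rises to a double bond, and C8-C5 rises to a double bond, while C4-C8 drops to a single bond. N3-N1, double in the ring, is the triple bond of dinitrogen on the product side. A reaction energy is the difference between the separate, relaxed molecules of the two sides; the geometries come from B3LYP-D3(BJ)/def2-SVP and stay the same at both levels; all energies are electronic energies in the gas phase. From B3LYP-D3(BJ)/def2-SVP to ωB97M-V/def2-TZVP this step's reaction energy goes from -34.7 kcal/mol to -38.6 kcal/mol, a shift of -3.9 kcal/mol. For this class (345 counted steps), the shift has a median of -5.0 kcal/mol, eight of ten from -6.5 kcal/mol to -3.4 kcal/mol; this step is among those counted and lies inside that span. As to a further step of the class, the class's rule gives that step's reaction energy at ωB97M-V/def2-TZVP as the one at B3LYP-D3(BJ)/def2-SVP less 5.0 kcal/mol, with a margin of 1.6 kcal/mol, that span's farthest reach from its median; what the margin covers is the shift's spread among the counted steps, not the error of either level. Applied to this step, the rule turns -34.7 kcal/mol into -39.7 kcal/mol (less 5.0 kcal/mol); the value computed at ωB97M-V/def2-TZVP is -38.6 kcal/mol, a gap of 1.1 kcal/mol, inside the margin.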